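I read the drawing before anything else: `CO[C:2](=O)[C@:1]1(C)[CH:7]=[CH:4][CH:8]=[C:3]1C(F)(F)F>>CO[C:2](=O)[C@:3]1(C(F)(F)F)[C:1](C)=[CH:7][CH:4]=[CH:8]1`. C1 carries a methyl group and the ester group, and the ester carbon is C2. C3 stands next to C1 and carries the trifluoromethyl group. The ring has five carbons. On the right, C3 holds the ester group beside the trifluoromethyl group, and C1 keeps its methyl group. So C2-C1 breaks and C2-C3 forms. C1-C7 rises to a double bond. C8-C4 rises to a double bond. C3-C8 drops to a single bond. C4-C7 drops to a single bond.

As drawn, from left to right, this step is a [1,5]-sigmatropic shift of an acyl group around a cyclopentadiene ring.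

I have one saddle point to place, and I have my questions. How high is it? Which kind of energy am I quoting? From which minimum do I count? Where does the step end? I fix my ground rules now. Unless something else is named, an energy here is an electronic energy at ωB97M-V/def2-TZVP on geometries from B3LYP-D3(BJ)/def2-SVP in the gas phase, and a barrier is counted from the reactant at its lowest located minimum.

I start with the bare electronic energy. This step has a barrier in electronic energy above the reactant at its lowest located minimum at ωB97M-V/def2-TZVP//B3LYP-D3(BJ)/def2-SVP in the gas phase that comes to 35.3 kcal/mol. Zero-point energy is my next stop. With it, the step has a barrier in electronic energy with zero-point energy above the reactant at its lowest located minimum at ωB97M-V/def2-TZVP//B3LYP-D3(BJ)/def2-SVP in the gas phase that comes to 33.8 kcal/mol.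

The enthalpy of activation is the difference in enthalpy between the saddle point and the reactant, the heat taken up on reaching the saddle point at constant pressure. For this step I write down a barrier in enthalpy above the reactant at its lowest located minimum at ωB97M-V/def2-TZVP//B3LYP-D3(BJ)/def2-SVP in the gas phase that comes to 33.7 kcal/mol.

Free energy is my following stop. I note a barrier in free energy (harmonic, 1 atm) above the reactant at its lowest located minimum at ωB97M-V/def2-TZVP//B3LYP-D3(BJ)/def2-SVP in the gas phase that comes to 34.4 kcal/mol. Going from electronic energy to free energy (harmonic, 1 atm) at B3LYP-D3(BJ)/def2-SVP in the gas phase moves the barrier, counted from the reactant at its lowest located minimum, by 0.9 kcal/mol, which counts as about the same.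

I change the treatment of the low modes and keep the standard state. That gives a barrier in free energy (low modes after Grimme, 1 atm) above the reactant at its lowest located minimum at ωB97M-V/def2-TZVP//B3LYP-D3(BJ)/def2-SVP in the gas phase that comes to 34.0 kcal/mol.

My last setting is the standard state, and I switch it to the molar one. The harmonic treatment then has a barrier in free energy (harmonic, 1 M) above the reactant at its lowest located minimum at ωB97M-V/def2-TZVP//B3LYP-D3(BJ)/def2-SVP in the gas phase that comes to 34.4 kcal/mol. The low-mode treatment has a barrier in free energy (low modes after Grimme, 1 M) above the reactant at its lowest located minimum at ωB97M-V/def2-TZVP//B3LYP-D3(BJ)/def2-SVP in the gas phase that comes to 34.0 kcal/mol.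

Now the zero. Every barrier up to here counts from the reactant at its lowest located minimum. The path has a starting point of its own, the minimum at its reactant end. The step has a barrier in electronic energy above the minimum at the reactant end of the path at ωB97M-V/def2-TZVP//B3LYP-D3(BJ)/def2-SVP in the gas phase that comes to 33.7 kcal/mol.

Where does the step lead? I turn to the product end of the path. The step has a reaction energy of 0.8 kcal/mol in electronic energy between the minima at the two ends of the path at B3LYP-D3(BJ)/def2-SVP in the gas phase. The step shows a reaction energy of 0.9 kcal/mol in electronic energy between the minima at the two ends of the path at ωB97M-V/def2-TZVP//B3LYP-D3(BJ)/def2-SVP in the gas phase.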